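`C/[N+:1]([CH2-:5])=[CH:6]/C#N.FC(F)(F)[CH:7]=[CH2:3]>>C[N:1]1[CH2:5][CH2:3][C@H:7](C(F)(F)F)[C@H:6]1C#N`

`C/[N+:1]([CH2-:5])=[CH:6]/C#N.O=[N+]([O-])[CH:7]=[CH2:3]>>C[N:1]1[CH2:5][CH2:3][C@@H:7]([N+](=O)[O-])[C@@H:6]1C#N`

The two reactions shown share their class: either one, taken from left to right as drawn, is a 1,3-dipolar cycloaddition of an azomethine ylide to an alkene.

The trifluoromethyl member and the nitro member start from the same azomethine ylide, and in both its partner is an alkene with a methylene end, C3. In the ylide, N1 carries a methyl group and a formal positive charge; it is double-bonded to C6, which bears the cyano group, and single-bonded to C5, a methylene carbon with a formal negative charge. Each left-hand side holds these two molecules. Each right-hand side holds one molecule, built on a five-membered ring with one nitrogen atom. In both members, C6-C7 forms as a new bond, and C5-C3 forms as a second new bond, which closes the ring. C7-C3 drops to a single bond. The carbon-nitrogen double bond of the ylide appears as a single bond in the ring, and the formal charges on N1 and C5 are gone. The one group changed is the substituent on C7: a trifluoromethyl group in the trifluoromethyl member, a nitro group in the nitro member. On the left-hand side it sits on an alkene carbon, on the right-hand side on a ring carbon; on both sides that carbon is C7, an atom whose bonds change.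

A reaction energy is, for both members, the difference between the separate, relaxed molecules of the two sides, left-hand side subtracted from right-hand side; what is compared throughout is the electronic reaction energy at B3LYP-D3(BJ)/def2-SVP; the same structures, those optimised in the gas phase, are used in both media; a difference of 1.0 kcal/mol or less is too close to call; above that, the lower reaction energy is the more negative or less positive one. The trifluoromethyl member has a reaction energy of -59.8 kcal/mol in the gas phase, the nitro member one of -59.1 kcal/mol; neither is named as the lower, since 0.7 kcal/mol is too close to call. In a conductor-like polarizable continuum model of toluene the reaction energy of the trifluoromethyl member is -57.1 kcal/mol and that of the nitro member -55.8 kcal/mol; the difference comes to 1.3 kcal/mol, and the lower value belongs to the trifluoromethyl member. The nitro member's reaction energy less the trifluoromethyl member's equals the energy of an exchange on paper, in which the nitro member's reaction runs forwards and the trifluoromethyl member's backwards. The shifts from the gas phase to the conductor-like model of toluene are +2.7 kcal/mol (the trifluoromethyl member) and +3.3 kcal/mol (the nitro member): the difference goes from +0.7 kcal/mol to +1.3 kcal/mol, a change of 0.6 kcal/mol. Within the class (381 counted pairs from 354 reactions), by size, reaction energies shift by 2.3 kcal/mol in the median and differences change by 0.3 kcal/mol; eight in ten differences change by no more than 0.5 kcal/mol; a lower member is named in the gas phase in 298 pairs; in the conductor-like model of toluene that member stays lower in 288, gives way in none, and the call is too close in 10; the pairs counted for the class include this pair. Looking ahead to the next pair of this class, the difference in the conductor-like model of toluene can be put equal to the one in the gas phase, a rule that is off by 0.5 kcal/mol or less eight times out of ten; of the 298 ranked pairs the ranking survives in 288; one reaction energy alone shifts by 2.3 kcal/mol in the median, at least double the 0.3 kcal/mol of a difference; the accuracy of the continuum model is not what these counts test. The rule, applied to this pair, misses by 0.6 kcal/mol, outside the 0.5 kcal/mol allowed; and a ranking is possible in the conductor-like model of toluene (the trifluoromethyl member lower) but not in the gas phase.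

How often such an estimate holds was counted on some computed cases of the class; for further cases it may hold less often.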